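The first partner, `C=C[C:3](=[CH2:7])N`, carries an amino group and a vinyl group on C3, and C3 is doubly bonded to the terminal methylene carbon C7. The second partner, `[H]/N=[N:5]\[NH2:9]`, is a chain of three nitrogen atoms: the central atom N5 is doubly bonded to a nitrogen that bears one hydrogen, and singly bonded to the amino nitrogen N9. In the product `[H]/N=[N:5]\[CH2:7][C:3](N)([NH2:9])C=C` the chain has been cut between N5 and N9, and its two ends sit on neighbouring carbons. The whole change is written `C=C[C:3](N)=[CH2:7].[H]/N=[N:5]\[NH2:9]>>[H]/N=[N:5]\[CH2:7][C:3](N)(C=C)[NH2:9]`. Read off the drawings, C7-N5 forms and C3-N9 forms, N9-N5 breaks, and C3-C7 drops to a single bond. C3 ends with two amino groups, the vinyl group and the methylene carbon as its four neighbours. The reacting atoms C3, C7, N5 and N9 make a ring of four atoms at the transition state.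

From the structures alone, the forecaster reasoned that the lone pair of the amino group on C3 pushes electron density toward C7, so that C7 should be the attacking end of the first partner. The forecaster judged N5 to be the receiving atom of the second partner, since attack there could expel N9 as a leaving group. It therefore expected the contact between C7 and N5 to develop at the start of the path, leaving a positive centre at C3 and negative charge on N9. The bond from N9 to C3 should, in the forecaster's view, close only once that separation of charge had developed. The forecaster pictured two stages passing through one transition state. The forecaster argued that the gas phase would give separated charges no support, and that the nitrogen-nitrogen bond would have to be given up against little new bonding. From this it guessed a height for the barrier, and it expected the transition state to lie in the middle of the path.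

Two conventions are needed for what follows. For the bonds, by bond order is meant the Wiberg bond order in the IAO basis. For the energies, unless something else is named, an energy here is an electronic energy at B3LYP-D3(BJ)/def2-SVP in the gas phase, and a barrier is counted from the complex of the two partners.

The place to look on the reactant side of the path is the gap between C7 and N5, set against the nitrogen-nitrogen bond that must open. In the calculation, 26% into the stretch of the path in which the bonds change, the electronic energy at B3LYP-D3(BJ)/def2-SVP in the gas phase stands at 44.4 kcal/mol above the complex of the two partners; C3-N9 is 2.64 Å long (bond order 0.01), C7-N5 is 1.90 Å long (0.41), N9-N5 is 1.45 Å long (0.99).

What remains to be watched from there is the amino nitrogen N9, which has to leave N5 and reach C3. Where does the top of the path lie between these events? The computed path shows that the transition state comes at 60% of the stretch of the path in which the bonds change. On its position, the blind forecast that the transition state would be central holds: judged by how far the bond changes have come, the transition state is central.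

Beyond the top, the two bonds of N9 are the ones to inspect. There, 75% into the stretch of the path in which the bonds change, the electronic energy at B3LYP-D3(BJ)/def2-SVP in the gas phase stands at 51.1 kcal/mol above the complex of the two partners; C3-N9 is 2.02 Å long (bond order 0.53), C7-N5 is 1.49 Å long (0.98), N9-N5 is 1.95 Å long (0.32).

Now the sequence of the two new bonds. The blind forecast that C7-N5 would change before C3-N9 along the path holds: along the path C3-N9 lags behind C7-N5. As to the form of the path, the forecast that the path would run in two stages holds: the path runs in two stages through a single transition state, with no minimum between them.

How high is the top? The optimised saddle point corresponds to a barrier of 63.9 kcal/mol in electronic energy above the complex of the two partners at B3LYP-D3(BJ)/def2-SVP in the gas phase. A single-point energy on the same geometries yields a barrier of 68.5 kcal/mol in electronic energy above the complex of the two partners at ωB97M-V/def2-TZVP//B3LYP-D3(BJ)/def2-SVP in the gas phase. The blind forecast of 35.0 kcal/mol for the barrier in electronic energy above the complex of the two partners at B3LYP-D3(BJ)/def2-SVP in the gas phase came out 28.9 kcal/mol too low.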